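In `Cl/[CH:6]=[CH:1]/[CH2:9][N:8]=[N+:4]=[N-:5]>>Cl[C@H:6]([N:5]=[N+:4]=[N-:8])[CH:1]=[CH2:9]`, N5-C6 has to form and N8-C9 has to break. As drawn, from left to right, this step is a [3,3]-sigmatropic shift of an allylic azide (Winstein rearrangement). N8, bonded to the methylene carbon C9 in the reactant, ends as the terminal nitrogen of the azide group. N5, terminal in the reactant, becomes the nitrogen bonded to C6, the carbon that bears the chlorine atom. In the same step C1-C6 drops to a single bond and C9-C1 rises to a double bond, so the carbon-carbon double bond moves along the three-carbon chain. As drawn, N5-N4 and N4-N8 are double bonds on both sides. How long are the two reacting bonds at the transition state, how far has each changed, and where between reactant and product does that point lie? The optimised saddle point, with a single imaginary frequency of 336i cm-1, has 2.10 Å for N5-C6 and 2.17 Å for N8-C9 at the transition state. For comparison, the reactant end of the path has an N8-C9 distance of 1.48 Å at the reactant end of the path, and the product end has an N5-C6 distance of 1.44 Å at the product end of the path. Charges are IAO charges and bond orders are Wiberg bond orders in the IAO basis, at B3LYP-D3(BJ)/def2-SVP. Which of the two bonds has come further? N5-C6 stands at 36% of its change in bond order at the transition state, and N8-C9 stands at 67% of its change in bond order. Along the path N5-C6 lags behind N8-C9. On average the two forming and breaking bonds stand at 51% of their change in bond order at the transition state, and this is a central transition state. Along the path the bonds change in one stage. What do the other bonds of the six-atom chain look like at this point? The carbon chain has a C9-C1 bond order of 1.52 at the transition state and a C1-C6 bond order of 1.40. The azide group has an N5-N4 bond order of 1.88 and an N4-N8 bond order of 1.93. What happens to the charge on the two atoms that meet? The calculation places -0.18 e on N5 at the reactant end of the path and -0.30 e on N5 at the transition state. At the carbon end the values are -0.14 e on C6 at the reactant end of the path and -0.06 e on C6 at the transition state. How high is the climb to this point, and where does the step end? Unless something else is named, an energy here is an electronic energy at B3LYP-D3(BJ)/def2-TZVP on geometries from B3LYP-D3(BJ)/def2-SVP in the gas phase, and a barrier is counted from the reactant at its lowest located minimum. The calculation gives a barrier of 25.0 kcal/mol in electronic energy above the reactant at its lowest located minimum at B3LYP-D3(BJ)/def2-TZVP//B3LYP-D3(BJ)/def2-SVP in the gas phase. The step ends with a -0.4 kcal/mol reaction energy in electronic energy between the separate, relaxed molecules of the two sides at B3LYP-D3(BJ)/def2-TZVP//B3LYP-D3(BJ)/def2-SVP in the gas phase.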